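A: Start from the drawing, `C[C:9](N[C:5](=O)[NH2:7])=[C:1](C)C`. C9 carries a methyl group and the ring-to-be nitrogen, the one that links it to the carbonyl carbon C5. C1 carries two methyl groups and is joined to C9 by the double bond. C5 bears the oxygen and the terminal amino nitrogen N7.

B: And the product?

A: `C[C:9]1([C:1](C)(C)[NH2:7])N[C:5]1=O`. A three-membered ring made of C9, the linking nitrogen and C5, with the carbonyl kept on C5. N7 now sits on C1, next to the two methyl groups.

B: So the list of changes is short. C5-C9 forms, C1-N7 forms, C5-N7 breaks. C9-C1 drops to a single bond.

A: Yes, and the reacting atoms C5, C9, C1 and N7 make a ring of four atoms at the transition state.

B: What would one say from the structures alone?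

A: A forecaster reasoned that C9 would attack the carbonyl carbon and that positive character would then develop at C1. It reasoned that N7 would swing over to C1 while still attached to C5. Because the new bond would be made before the old one was released, it expected C1-N7 to run ahead of the cleavage of C5-N7.

B: And the place of the saddle point?

A: The forecaster argued that the small ring and the lost conjugation should make the step costly, so the transition state should be late. The same two losses were what it expected to set the size of the barrier. Since ring closure should come before the nitrogen transfer, it expected two stages along the path.

B: Then follow the path. Conventions first.

A: For the energies, what follows is electronic energy at B3LYP-D3(BJ)/def2-SVP in the gas phase wherever nothing else is named, with each barrier counted from the minimum at the reactant end of the path. For the bonds, by bond order is meant the Wiberg bond order in the IAO basis, by charge the IAO charge.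

B: Where do the three bonds stand on the way up, with N7 still on C5?

A: Look at the two forming contacts beside the urea bond: 26% into the stretch of the path in which the bonds change, the electronic energy at B3LYP-D3(BJ)/def2-SVP in the gas phase stands at 70.5 kcal/mol above the minimum at the reactant end of the path; C5-C9 is 1.83 Å long (bond order 0.27), C1-N7 is 2.21 Å long (0.10), C5-N7 is 1.47 Å long (0.94).

B: How high is the top?

A: The calculation gives a barrier of 84.1 kcal/mol in electronic energy above the minimum at the reactant end of the path at B3LYP-D3(BJ)/def2-SVP in the gas phase. On the same geometry, the second level yields a barrier of 82.3 kcal/mol in electronic energy above the minimum at the reactant end of the path at ωB97M-V/def2-TZVP//B3LYP-D3(BJ)/def2-SVP in the gas phase.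

B: Set that against the estimate.

A: On the height, the blind forecast of 55.0 kcal/mol for the barrier in electronic energy above the minimum at the reactant end of the path at B3LYP-D3(BJ)/def2-SVP in the gas phase came out 29.1 kcal/mol too low.

B: Where on the path does that top sit?

A: The transition state lies at 45% of the stretch of the path in which the bonds change. As to its character, the blind forecast that the transition state would be late does not hold: judged by how far the bond changes have come, the transition state is central.

B: Now the sequence of the two bonds to N7.

A: C1-N7 reaches half of its change at 46% of the stretch of the path in which the bonds change, and C5-N7 reaches half of its change at 68% of that stretch. The blind forecast that C1-N7 would change before C5-N7 along the path holds: along the path C5-N7 lags behind C1-N7.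

B: And C5-C9 against the breaking bond?

A: In the computed path, along the path C5-N7 lags behind C5-C9.

B: Does the path divide into parts?

A: Regarding its shape, the blind forecast that the path would run in two stages does not hold: the path runs in one stage.

B: Finish at the product end. What to look at there?

A: The closed ring bond, N7 on its new carbon, and the distance back to C5: 99% into the stretch of the path in which the bonds change, the electronic energy at B3LYP-D3(BJ)/def2-SVP in the gas phase stands at 56.7 kcal/mol above the minimum at the reactant end of the path; C5-C9 is 1.47 Å long (bond order 0.90), C1-N7 is 1.49 Å long (0.97), C5-N7 is 2.18 Å long (0.15).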